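How far does the barrier of this step depend on the kind of calculation, and what do I allow for on a next step of its class? Let us begin with the molecules themselves, reading the groups on the reacting atoms from the reaction as drawn: `Fc1ccc([C:5](=[CH2:9])[N-:2][N+:3]#[C:7]c2ccccc2)cc1>>Fc1ccc([C:5]2=[N:2][N:3]=[C:7](c3ccccc3)[CH2:9]2)cc1`. The step drawn here, read from left to right, is a 1,5-electrocyclisation of an N-vinyl nitrile imine.

Take the reactant atom by atom. C5 carries three partners: a phenyl ring with fluorine in the para position, the methylene end C9, joined to C5 by a double bond, and N2. N2 bears a formal negative charge and is linked onward to N3, which bears a formal positive charge. N3 is tied to C7 by a triple bond, and C7 carries a plain phenyl ring. Read along the chain, the atoms run C9, C5, N2, N3, C7, five in a row with a carbon at each end. C9 holds two hydrogens and C7 holds its phenyl ring, and these two end atoms share a bond in the product alone.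

Now the changes between the two drawings. C7-C9 forms, joining the two ends of the chain, so a five-membered ring closes. N2-C5, a single bond in the reactant, rises to a double bond. C5-C9 drops to a single bond. C7-N3, drawn as a triple bond in the reactant, is a double bond in the product. In the product the formal charges on N2 and N3 are gone, C9 is a methylene group bonded to both C5 and C7, and these two carbons keep their aryl rings.

The geometries come from B3LYP-D3(BJ)/def2-SVP; the barriers, electronic energies in the gas phase, count from the reactant at its lowest located minimum. This step's barrier reads 17.7 kcal/mol at B3LYP/def2-SVP and 15.8 kcal/mol at B3LYP-D3(BJ)/def2-SVP, a move by -1.9 kcal/mol. The class's own record, 52 steps computed alike: a median move of -1.8 kcal/mol, eight of ten from -2.0 kcal/mol to -1.2 kcal/mol: this step lies inside that span. In eight of ten or more of these steps the class's median, added to the barrier at B3LYP/def2-SVP, gave the barrier at B3LYP-D3(BJ)/def2-SVP to within 0.6 kcal/mol: on a next step of the class computed alike allow for that much. For this step too the sum came within the allowance: 15.9 kcal/mol, 0.1 kcal/mol from its barrier at B3LYP-D3(BJ)/def2-SVP; with nothing added the two barriers lie 1.9 kcal/mol apart; this step is one of the 52 steps counted.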